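What could the forecaster see? The drawn structures, the bonds that change, the level and the medium. It could see no number of the calculation. I start where it started, with the step as drawn: `C[C@:5]1(c2ccccn2)[CH2:4][O:1][C:7]1=O>>C[C:5](c1ccccn1)=[C:7]=O.[CH2:4]=[O:1]`.

I read it atom by atom. The ring has four atoms: C5, C4, O1 and C7. C5 carries a methyl group and a pyridyl ring, joined through the carbon next to the ring nitrogen. C7 carries the carbonyl oxygen. C5-C4 breaks. O1-C7 breaks. These are opposite edges of the ring, so the ring falls into two pieces. C5-C7 rises to a double bond, so C7 ends up between C5 and its own oxygen. C4-O1 rises to a double bond, so C4 and O1 leave as formaldehyde. The step drawn here, read from left to right, is a [2+2] cycloreversion of a beta-lactone to a ketene and a carbonyl compound.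

Now I follow the forecaster. The forecaster reasoned that the substituents on C5 would decide how the two breaks share the work. The forecaster argued that loosening C5-C4 would place partial negative charge on C5. It thought the pyridyl ring and C7 could spread that charge. It expected O1 to stabilise the partner charge on C4. It judged that O1-C7 would take on ketene character only as C5-C4 departed. The forecaster concluded that C5-C4 would be stretched much more than O1-C7 at the transition state. It named a length for each bond on that reasoning.

Then the energy. The forecaster reasoned that ketene plus formaldehyde would be a poor product pair, and it inferred a figure for the barrier from this.

Then the look of the saddle point. The forecaster pictured both bonds elongated and the ketene only partly developed. It concluded that the transition state would be central.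

I stop the forecast here. I take the calculation one question at a time. Energies are given in free energy (low modes after Grimme, 1 atm) at ωB97M-V/def2-TZVP//B3LYP-D3(BJ)/def2-SVP in the gas phase, unless something else is named, and a barrier is counted from the minimum at the reactant end of the path.

The height of the step comes before anything else. The climb comes out as a barrier of 59.0 kcal/mol in free energy (low modes after Grimme, 1 atm) above the minimum at the reactant end of the path at ωB97M-V/def2-TZVP//B3LYP-D3(BJ)/def2-SVP in the gas phase. The blind forecast of 50.0 kcal/mol for the barrier in free energy (low modes after Grimme, 1 atm) above the minimum at the reactant end of the path at ωB97M-V/def2-TZVP//B3LYP-D3(BJ)/def2-SVP in the gas phase came out 9.0 kcal/mol too low. I also want the balance of the whole step. It stands at a reaction energy of 26.5 kcal/mol in free energy (low modes after Grimme, 1 atm) between the minima at the two ends of the path at ωB97M-V/def2-TZVP//B3LYP-D3(BJ)/def2-SVP in the gas phase.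

Now the two ring bonds, one at a time. I begin with the carbon-carbon edge. The ring has a C5-C4 distance of 1.54 Å at the reactant end of the path. Next stands a C5-C4 distance of 2.26 Å at the transition state. The forecast of 2.15 Å for C5-C4 came out 0.11 Å too short, which counts as a hit.

The carbon-oxygen edge gets the same treatment. The ring has an O1-C7 distance of 1.36 Å at the reactant end of the path. Next stands an O1-C7 distance of 1.90 Å at the transition state. The forecast of 1.85 Å for O1-C7 came out 0.05 Å too short, which counts as a hit.

Lengths are one measure, and I want a second. Charges are IAO charges and bond orders are Wiberg bond orders in the IAO basis, at B3LYP-D3(BJ)/def2-SVP. For the two ring bonds I read a bond order of 0.31 for C5-C4 at the transition state and a bond order of 0.35 for O1-C7. For the bonds of the two fragments I read a bond order of 1.30 for C5-C7 and a bond order of 1.45 for C4-O1. How far has each breaking bond come? C5-C4 has made 68% of its change in bond order, and O1-C7 has made 68% of its change in bond order. At the transition state, C5-C4 and O1-C7 are about equally far along. The path runs in one stage.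

One question remains: the place of the saddle point along the path. The blind forecast that the transition state would be central does not hold: the transition state is late.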